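On seeing `C[S@@:5]([CH2:7][C:9](C1CCCC1)=[CH2:8])=[O:6]>>C[S:5][O:6][CH2:8][C:9](C1CCCC1)=[CH2:7]`, the forecaster thought of a single cyclic transition state. The step drawn here, read from left to right, is a [2,3]-sigmatropic rearrangement of an allylic sulfoxide or selenoxide (the Mislow-Evans type).

In the reactant, the sulfur S5 carries a methyl group, the oxygen O6 and the methylene carbon C7. C7 is joined to C9, and C9 bears the cyclopentyl group and a double bond to the terminal carbon C8. In the product, O6 is bonded to both S5 and C8, and the double bond lies between C9 and C7. Read from the drawing, C8-O6 forms, C7-S5 breaks, S5-O6 drops to a single bond, C8-C9 drops to a single bond and C9-C7 rises to a double bond.

The forecaster pictured C7 letting go of S5 as C8 closed onto O6. It reasoned that S5, O6, C8, C9 and C7 would make up a ring of five atoms at the transition state. The forecaster judged that the cyclopentyl group on C9 would neither attack nor depart. It assumed that the methyl group on sulfur would stay a spectator. The forecaster reasoned that the breaking bond and the forming bond would both be partial in that ring, and that the synchronous, pericyclic nature of the shift would keep the transition state close to the middle of the path. The forecaster expected the carbon-sulfur bond to be clearly stretched at the transition state. It argued from the small size of oxygen that the carbon-oxygen bond would close over a considerable distance and remain long there. The forecaster reasoned that a cyclic electron shift through a heavy, polarizable sulfur should fix the height of the barrier. It concluded that the transition state would be central.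

Now the calculation. For the energies of this step, here the level is B3LYP-D3(BJ)/def2-TZVP//B3LYP-D3(BJ)/def2-SVP in the gas phase, energies are told in electronic energy and a barrier is measured from the minimum at the reactant end of the path, save where something else is named. Between the two structures, the path has a single stage. The climb from the sulfoxide comes out as a 21.0 kcal/mol barrier at B3LYP-D3(BJ)/def2-TZVP//B3LYP-D3(BJ)/def2-SVP in the gas phase, in electronic energy, above the minimum at the reactant end of the path. The blind forecast of 24.0 kcal/mol for the barrier in electronic energy above the minimum at the reactant end of the path at B3LYP-D3(BJ)/def2-TZVP//B3LYP-D3(BJ)/def2-SVP in the gas phase proved 3.0 kcal/mol too high. For the step as a whole, the calculation has a 3.4 kcal/mol reaction energy at B3LYP-D3(BJ)/def2-TZVP//B3LYP-D3(BJ)/def2-SVP in the gas phase, in electronic energy, between the minima at the two ends of the path.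

The geometry comes next. At the reactant end, the carbon-sulfur bond has a C7-S5 distance of 1.87 Å at the reactant end of the path, and the optimised saddle point has a C7-S5 distance of 2.50 Å at the transition state. The forecast of 2.38 Å for C7-S5 proved 0.12 Å too short, which counts as a hit. The carbon-oxygen bond of the sulfenate has a C8-O6 distance of 1.43 Å at the product end of the path, and the saddle point shows a C8-O6 distance of 2.09 Å at the transition state. The forecast of 2.08 Å for C8-O6 proved 0.01 Å too short, which counts as a hit.

The electronic side of the same structure remains. For this part of the case, bond orders are Wiberg bond orders in the IAO basis and charges are IAO charges, at B3LYP-D3(BJ)/def2-SVP. The forming and breaking bonds show a bond order of 0.35 for C8-O6 at the transition state and a bond order of 0.34 for C7-S5. The allyl frame has a bond order of 1.44 for C9-C7 and a bond order of 1.45 for C8-C9, and the link between sulfur and oxygen has a bond order of 1.16 for S5-O6. Sulfur carries 1.04 e on S5 at the reactant end of the path and then 0.66 e on S5 at the transition state. Oxygen carries -0.87 e on O6 at the reactant end of the path and then -0.69 e on O6 at the transition state. The methylene carbon has -0.38 e on C7 at the reactant end of the path and then -0.28 e on C7 at the transition state, and the terminal alkene carbon has -0.29 e on C8 at the reactant end of the path and then -0.17 e on C8 at the transition state.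

How far has each bond come? C8-O6 stands at 36% of its change in bond order, and C7-S5 stands at 59% of its change in bond order. In the calculation, at the transition state, C7-S5 is further along than C8-O6. By this measure, the shift is less synchronous than the forecaster expected. On average the two forming and breaking bonds stand at 47% of their change in bond order at the transition state. The blind forecast that the transition state would be central holds: this is a central transition state.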